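What sits on the reacting atoms? The drawing settles that before anything is calculated: `Clc1ccc([NH2:5])cc1.CC(C)=[C:6]=[O:2]>>CC(C)=[C:6]([NH2+:5]c1ccc(Cl)cc1)[O-:2]`. N5 carries two hydrogens and an aromatic ring, and that ring has a chlorine para to the nitrogen. C6 is the middle carbon of a chain of three atoms, double-bonded to O2 on one side and, on the other, to a carbon with two methyl groups. In the product, N5-C6 is a new bond and C6-O2 drops to a single bond. N5 bears a positive formal charge and O2 a negative one, and both hydrogens stay on N5.

The step drawn here, read from left to right, is a binding step of an addition of a nitrogen nucleophile to a heterocumulene (the nitrogen binds to the middle carbon and the zwitterion forms).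

What could be said from these structures alone? The forecaster reasoned that the two methyl groups would make C6 less electrophilic and would shield the approach. It reasoned that the ring and the chlorine would weaken the nitrogen as a nucleophile. Both effects should raise the barrier and make the product less stable. The forecaster argued that an amine adding with no second molecule to relay a proton should still meet a barrier. The forecaster reasoned that a charge-separated product in a moderately polar medium should lie near the separated molecules. It expected the step to be slightly downhill in electronic energy.

A sceptic stops here and asks what the word barrier refers to. One saddle point can carry several numbers, all correct, and the convention has to come ahead of any value. The level is ωB97M-V/def2-TZVP//B3LYP-D3(BJ)/ma-def2-SVP (with p functions on hydrogen) in a conductor-like polarizable continuum model of tetrahydrofuran and the energies are given in electronic energy, unless something else is named; a barrier is counted from the separated molecules; the geometries were optimised in that medium too.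

How high is the saddle point, then? The calculation places the step at a 5.8 kcal/mol barrier in electronic energy above the separated molecules at ωB97M-V/def2-TZVP//B3LYP-D3(BJ)/ma-def2-SVP (with p functions on hydrogen) in a conductor-like polarizable continuum model of tetrahydrofuran. The blind forecast of 11.0 kcal/mol for the barrier in electronic energy above the separated molecules at ωB97M-V/def2-TZVP//B3LYP-D3(BJ)/ma-def2-SVP (with p functions on hydrogen) in a conductor-like polarizable continuum model of tetrahydrofuran lies 5.2 kcal/mol over the calculated value.

Is that bare figure enough? Once the vibrations are counted, the step has a 7.6 kcal/mol barrier in electronic energy with zero-point energy above the separated molecules at ωB97M-V/def2-TZVP//B3LYP-D3(BJ)/ma-def2-SVP (with p functions on hydrogen) in a conductor-like polarizable continuum model of tetrahydrofuran. The thermal terms come next, and here the saddle point stands at a 7.2 kcal/mol barrier in enthalpy above the separated molecules at ωB97M-V/def2-TZVP//B3LYP-D3(BJ)/ma-def2-SVP (with p functions on hydrogen) in a conductor-like polarizable continuum model of tetrahydrofuran.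

The quantity of activation that enters a rate constant is the gap between the saddle point and the starting molecules once temperature times the entropy term is counted in. For this step the calculation has an 18.7 kcal/mol barrier in free energy (harmonic, 1 atm) above the separated molecules at ωB97M-V/def2-TZVP//B3LYP-D3(BJ)/ma-def2-SVP (with p functions on hydrogen) in a conductor-like polarizable continuum model of tetrahydrofuran.

Does the handling of the softest vibrations matter? A second treatment yields a 20.2 kcal/mol barrier in free energy (low modes after Grimme, 1 atm) above the separated molecules at ωB97M-V/def2-TZVP//B3LYP-D3(BJ)/ma-def2-SVP (with p functions on hydrogen) in a conductor-like polarizable continuum model of tetrahydrofuran. And what of the standard state? The other reference arrives at an 18.3 kcal/mol barrier in free energy (low modes after Grimme, 1 M) above the separated molecules at ωB97M-V/def2-TZVP//B3LYP-D3(BJ)/ma-def2-SVP (with p functions on hydrogen) in a conductor-like polarizable continuum model of tetrahydrofuran. Beside it stands a 16.8 kcal/mol barrier in free energy (harmonic, 1 M) above the separated molecules at ωB97M-V/def2-TZVP//B3LYP-D3(BJ)/ma-def2-SVP (with p functions on hydrogen) in a conductor-like polarizable continuum model of tetrahydrofuran.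

Where does the step lead? The path ends with an 8.3 kcal/mol reaction energy in electronic energy between the minima at the two ends of the path at ωB97M-V/def2-TZVP//B3LYP-D3(BJ)/ma-def2-SVP (with p functions on hydrogen) in a conductor-like polarizable continuum model of tetrahydrofuran. The geometry method gives a 6.6 kcal/mol reaction energy in electronic energy between the minima at the two ends of the path at B3LYP-D3(BJ)/ma-def2-SVP (with p functions on hydrogen) in a conductor-like polarizable continuum model of tetrahydrofuran. The step also shows a 3.8 kcal/mol reaction energy in electronic energy between the separate, relaxed molecules of the two sides at ωB97M-V/def2-TZVP//B3LYP-D3(BJ)/ma-def2-SVP (with p functions on hydrogen) in a conductor-like polarizable continuum model of tetrahydrofuran. The blind forecast of -3.0 kcal/mol for the reaction energy in electronic energy between the separate, relaxed molecules of the two sides at ωB97M-V/def2-TZVP//B3LYP-D3(BJ)/ma-def2-SVP (with p functions on hydrogen) in a conductor-like polarizable continuum model of tetrahydrofuran lies 6.8 kcal/mol under the calculated value.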